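Which bonds have to be made and broken in `C/[CH:4]=[CH:6]\[CH:2]=[CH2:1].C[C:7]#[C:9]C#N>>C[C@H:4]1[CH:6]=[CH:2][CH2:1][C:7](C)=[C:9]1C#N`, and what does the drawing place at the reacting atoms?

The step drawn here, read from left to right, is a Diels-Alder reaction with an alkyne as the dienophile.

C1-C7 and C4-C9 are the two bonds to be made, and no pair of bonded atoms comes apart. C1-C2 drops to a single bond, C4-C6 drops to a single bond, and C2-C6 rises to a double bond. C7-C9, a triple bond on the left, is a double bond on the right. The diene `[CH2:1]=[CH:2]/[CH:6]=[CH:4]\C` is an open chain with a methylene group at one end, C1, and at the other end C4, which bears a methyl group drawn cis to C2 across the C4-C6 double bond. The alkyne `C[C:7]#[C:9]C#N` carries a methyl group on C7 and a cyano group on C9. C1-C7 joins the methylene end to the methyl-bearing alkyne carbon, and C4-C9 joins the methyl-bearing diene end to the cyano-bearing alkyne carbon. The product `C[C:7]1=[C:9](C#N)[C@@H:4](C)[CH:6]=[CH:2][CH2:1]1` is a cyclohexadiene, one six-membered carbon ring, whose two double bonds are separated by C1 on one side and C4 on the other. In this ring C4 is a stereocentre, with a hydrogen and the methyl group as its two substituents.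

Reaction energies are differences between the separate, relaxed molecules of the two sides; the two levels differ in how the energy is computed, not in the structures: the geometries are those of B3LYP-D3(BJ)/def2-SVP; all energies are electronic energies in the gas phase. At B3LYP/def2-SVP this step's reaction energy is -53.1 kcal/mol; at B3LYP-D3(BJ)/def2-SVP it is -62.1 kcal/mol: the reaction energy shifts by -9.0 kcal/mol. For this class (393 counted steps), the median shift is -9.3 kcal/mol, with eight of ten between -11.8 kcal/mol and -7.0 kcal/mol; this step, one of those counted, lies inside that span. Given a further step of the class, take 9.3 kcal/mol off the value at B3LYP/def2-SVP, and the result estimates that step's reaction energy at B3LYP-D3(BJ)/def2-SVP, with a margin of 2.5 kcal/mol, as far as that span reaches from the median; it is the shift's spread that the margin measures: how near either level comes to the true value is another matter. On this step: -53.1 kcal/mol less 9.3 kcal/mol gives -62.4 kcal/mol; the calculation at B3LYP-D3(BJ)/def2-SVP has -62.1 kcal/mol, a gap of 0.3 kcal/mol, inside the margin; the rule aside, 9.0 kcal/mol separates the value at B3LYP/def2-SVP from the value at B3LYP-D3(BJ)/def2-SVP.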